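Study note, for later. The forecaster could see the structures, the bonds that change, the level and the medium; it could see no number of the calculation. Start where it started, with the drawing: `c1ccc([C:9]#[N+:4][S-:5])cc1.c1coc([CH:1]=[CH2:2])n1>>c1ccc([C:9]2=[N:4][S:5][CH2:2][C@H:1]2c2ncco2)cc1`. The step drawn here, read from left to right, is a 1,3-dipolar cycloaddition of a nitrile sulfide to an alkene. Partner A is `[S-:5][N+:4]#[C:9]c1ccccc1`, which bears N4, S5 and C9, and partner B is `[CH2:2]=[CH:1]c1ncco1`, which bears C1 and C2.

Reading the drawing: in partner A a phenyl ring is attached to C9, C9 carries a triple bond to N4, and N4 is bonded to S5. N4 has a formal plus charge and S5 a formal minus charge. In partner B an oxazole ring is attached to C1, and C1 is double-bonded to C2, a methylene end. The drawn product holds a five-membered ring. Its atoms run C9, N4, S5, C2, C1. Two bonds form, C9-C1 and S5-C2. C9-N4 ends as a double bond, and C1-C2 drops to a single bond.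

What would someone with only this drawing say? The forecaster judged partner A to be a high-energy dipole. It thought the dipole weakly bound and ready to react. The forecaster reasoned that the barrier above the complex would stay low on that account. The forecaster also assumed a strongly exothermic reaction. With such a dipole and such a reaction, the transition state should come early along the path. Both forming bonds should then stand at a distance from their final lengths. The forecaster reasoned that the large radius of sulfur would make the partly formed S5-C2 bond inherently long. It guessed a separate distance for each forming bond and one value for the barrier.

Now the computed path. What does it look like overall? The path has a single stage, and along the path S5-C2 and C9-C1 change together.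

On to the geometry, one forming bond at a time. Take C9-C1: the calculation has C9-C1 at 1.54 Å at the product end of the path and C9-C1 at 2.30 Å at the transition state. The forecast of 2.25 Å for C9-C1 proved 0.05 Å too short, which counts as a hit. S5-C2 gets the same treatment, with S5-C2 at 1.85 Å at the product end of the path and S5-C2 at 2.53 Å at the transition state. The forecast of 2.60 Å for S5-C2 proved 0.07 Å too long, which counts as a hit.

Lengths alone leave open how far the bonding has come, so bond orders are the next thing to look at. For the bookkeeping, the charges are IAO charges and the bond orders are of Wiberg's kind, in the IAO basis, at B3LYP-D3(BJ)/def2-SVP. The two forming bonds show C9-C1 with a bond order of 0.28 at the transition state and S5-C2 with a bond order of 0.36. The two bonds already present in the partners show C9-N4 with a bond order of 2.12 and C1-C2 with a bond order of 1.53. As a share of the whole path, C9-C1 has made 29% of its change in bond order, and S5-C2 has made 37% of its change in bond order. On average the two forming bonds stand at 33% of their change in bond order. The blind forecast that the transition state would be early holds: the saddle point is early.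

Charge moves as well. Partner A has given up 0.08 e of charge at the transition state, and partner B has taken up 0.08 e of charge at the transition state. On the sulfur end of the dipole the calculation has S5 with a charge of -0.11 e at the reactant end of the path, beside S5 with a charge of 0.09 e at the transition state.

Now the energies. Here the level is B3LYP-D3(BJ)/def2-TZVP//B3LYP-D3(BJ)/def2-SVP in the gas phase, energies are told in electronic energy and a barrier is measured from the complex of the two partners, save where something else is named. The step as a whole comes to a -29.2 kcal/mol reaction energy at B3LYP-D3(BJ)/def2-TZVP//B3LYP-D3(BJ)/def2-SVP in the gas phase, in electronic energy, between the minima at the two ends of the path. What does reaching the saddle point cost each partner, and what comes back from their contact? The 16.8 kcal/mol of electronic energy to distort partner A, the 6.7 kcal/mol of electronic energy to distort partner B and the electronic interaction energy of -20.8 kcal/mol between them add up to the barrier of 2.7 kcal/mol in electronic energy above the separated molecules at B3LYP-D3(BJ)/def2-SVP in the gas phase. The climb from the complex comes out as a 12.9 kcal/mol barrier at B3LYP-D3(BJ)/def2-TZVP//B3LYP-D3(BJ)/def2-SVP in the gas phase, in electronic energy, above the complex of the two partners. The blind forecast of 11.0 kcal/mol for the barrier in electronic energy above the complex of the two partners at B3LYP-D3(BJ)/def2-TZVP//B3LYP-D3(BJ)/def2-SVP in the gas phase proved 1.9 kcal/mol too low, which counts as a hit. This step's reaction energy is better taken from ωB97M-V/def2-TZVP, which on the same geometries gives -41.4 kcal/mol. ωB97M-V/def2-TZVP also gives this step a barrier of 14.2 kcal/mol above the complex of the two partners, though there it is not clearly the better level.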